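This discussion concerns one azide and one terminal alkyne. In the azide `COC(=O)[N:5]=[N+:9]=[N-:3]`, the ester group sits directly on N5: its carbonyl carbon is bonded to that nitrogen, and a methoxy group completes the ester. N9 is the central nitrogen, with the formal positive charge, and N3 is the terminal nitrogen, with the formal negative charge. In the alkyne `COCC[C:2]#[CH:8]`, C2 carries the methoxyethyl chain, with two methylene groups between C2 and the ether oxygen, and C8 carries a hydrogen.

The step as drawn is `COC(=O)[N:5]=[N+:9]=[N-:3].COCC[C:2]#[CH:8]>>COCC[c:2]1[n:5](C(=O)OC)[n:9][n:3][cH:8]1`. The drawn product is a five-membered ring of three nitrogens and two carbons. In that ring, N5 is bonded to C2, and N3 is bonded to C8. The ester group and the chain stand on neighbouring ring atoms, and the hydrogen on C8 stands on the ring atom next to N3. Every atom of the two reactants reappears in the ring compound, and two bonds form: N5-C2 and N3-C8. C2-C8 is drawn as a triple bond in the alkyne and as a ring bond in the product. N5-N9 and N9-N3 are drawn as double bonds in the azide and as ring bonds in the product. As drawn, from left to right, this step is a 1,3-dipolar cycloaddition of an azide to an alkyne.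

The drawing leaves open the place of the transition state on the path and the height of the barrier. In what follows, energies are given in electronic energy at B3LYP-D3(BJ)/def2-SVP in the gas phase, unless something else is named, and a barrier is counted from the complex of the two partners. Further, the charges are IAO charges and the bond orders are of Wiberg's kind, in the IAO basis. The atoms to watch along the path are the pairs N5 and C2, and N3 and C8. In the calculation, the point at 25% of the stretch of the path in which the bonds change has an electronic energy at B3LYP-D3(BJ)/def2-SVP in the gas phase of 18.9 kcal/mol above the complex of the two partners, with 2.33 Å for N5-C2 (bond order 0.18), 2.17 Å for N3-C8 (0.27).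

Where does the transition state lie? The two forming bonds have made 23% of their change in bond order at the transition state, on average: by that measure (under 40% early, over 60% late) it is early; where it lies on the way, in per cent of the stretch, is another measure.

How high is the barrier to this step? Its height comes out as a 19.2 kcal/mol barrier at B3LYP-D3(BJ)/def2-SVP in the gas phase, in electronic energy, above the complex of the two partners. Beside it stands a 23.8 kcal/mol barrier at ωB97M-V/def2-TZVP//B3LYP-D3(BJ)/def2-SVP in the gas phase, in electronic energy, above the complex of the two partners. The path has a single stage.

The bonds to look at again are N5-C2 and N3-C8. Then, the point at 75% of the stretch of the path in which the bonds change has an electronic energy at B3LYP-D3(BJ)/def2-SVP in the gas phase of 15.8 kcal/mol below the complex of the two partners, with 1.84 Å for N5-C2 (bond order 0.78), 1.49 Å for N3-C8 (1.07). The path goes on beyond the point at 75% of that stretch: the energy there is still 44.7 kcal/mol above the minimum at the product end of the path. For the step, the calculation gives a -60.5 kcal/mol reaction energy at B3LYP-D3(BJ)/def2-SVP in the gas phase, in electronic energy, between the minima at the two ends of the path.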